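`C1c2c(OC1)ccc(CNc1[n:11][c:10](-[c:12]3[cH:9]cc(Cl)c[c:5]3[Cl:4])[c:7]([s:6]1)[CH2:2][c:3]1c(OC)cccc1)c2`

A thiazole ring and a dichlorophenyl ring are joined by the single bond C10-C12, and a methylene carbon, C2, links C7 of the thiazole to a methoxyphenyl ring. The molecule is drawn here: `C1c2c(OC1)ccc(CNc1[n:11][c:10](-[c:12]3[cH:9]cc(Cl)c[c:5]3[Cl:4])[c:7]([s:6]1)[CH2:2][c:3]1c(OC)cccc1)c2`. An amino nitrogen on the thiazole leads through a second methylene carbon to a fused bicyclic ether, remote from the moving part. That moving part is the bond C10-C12, about which the rings turn against each other. The step is a biaryl-type turn through the plane. Around C10-C12, N11 is bare, C7 bears a methylene carbon, C9 bears a hydrogen and C5 bears a chlorine. In the flat form C7 lines up with C9, and N11 with C5. Start and end are drawn alike, and no bond forms or breaks along the path. Both energies and geometries were computed with a neural network potential named OrbMol v2.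

The forecaster began from the one substituted neighbour that mattered on each ring, the methylene carbon on C7 and the chlorine on C5, and judged that this passage set those groups on opposite sides, the cheaper of the flat arrangements. Chlorine beside the nitrogen promised little steric clash but a real repulsion between the lone pair and the electron density of Cl4. H9 was pictured pressing against C2 in a moderate clash, like that of a biaryl carrying a methyl group beside the bond. The forecaster reckoned that the outward splay of the exocyclic bonds on the thiazole eased both contacts, that the methylene group could swing its hydrogens and its methoxyphenyl group away, and that the bonds could bend a little. Conjugation between the rings was taken to give back some energy in the plane. The starting form was therefore pictured as strongly twisted yet short of perpendicular, relieving both contacts while keeping some overlap. The barrier was judged modest, driven about equally by the repulsion between chlorine and nitrogen and by the crowding of hydrogen against methylene.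

The calculation followed the turn from one minimum to the other. The twist of one ring against the other goes from about 65° in the starting form to 0° at the top of the barrier and to about 65° in the final form. On the twist at the start the forecaster gave 57°, which is about 8° too narrow. C10-C12 passes from 1.48 Å through 1.49 Å at the top of the barrier to 1.48 Å. At the top of the barrier the dihedral angle C7-C10-C12-C5 comes to 180°. At the top of the barrier, where C7 meets C9, H2···H9 is down to 1.99 Å. Where N11 passes C5, the nearest approach is N11···Cl4 at 2.86 Å. The dihedral angle C3-C2-C7-S6 measures 2° at the top of the barrier, and a turn about C2-C7 comes with the motion. Values are gas-phase electronic energy, measured from the starting minimum. The path crosses a saddle point 10.1 kcal/mol above the start. The barrier belongs to one starting conformer. The guess for the barrier, 5.5 kcal/mol, ended up 4.6 kcal/mol too low. The potential imitates ωB97M-V in def2-TZVPD. End minus start is 0.3 kcal/mol, too little to call one the lower. Only this passage was computed, not the one that brings C7 past C5.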